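`C[n:8]1[n:1][n:4][c:7](-c2ccc(-c3ccc(C(F)(F)F)cc3)o2)[n:5]1`

C7-N4 and N8-N1 are the two bonds that have to be broken in `C[n:8]1[n:1][n:4][c:7](-c2ccc(-c3ccc(C(F)(F)F)cc3)o2)[n:5]1>>C[N-:8][N+:5]#[C:7]c1ccc(-c2ccc(C(F)(F)F)cc2)o1.[N:1]#[N:4]`, and no pair of atoms that starts out unbonded has to be joined. As drawn, from left to right, this step is a loss of dinitrogen from a 2,5-disubstituted tetrazole to a nitrile imine.

The reactant, `C[n:8]1[n:1][n:4][c:7](-c2ccc(-c3ccc(C(F)(F)F)cc3)o2)[n:5]1`, is a five-membered ring of four nitrogens and one carbon. Read round the ring, the sequence is N8, N1, N4, C7, N5, and N5 is bonded back to N8. N8 carries a methyl group and is the one ring nitrogen with a substituent; N1, N4 and N5 bear nothing beyond their ring neighbours. C7 carries a furan ring, joined through a furan carbon adjacent to the furan oxygen. The other carbon adjacent to that oxygen carries a phenyl ring, and a trifluoromethyl group stands para to the furan on that phenyl ring. None of the atoms of this aryl chain is labelled. N8 and C7 are separated in one direction by N5 alone and in the other by N1 and N4. The two bonds to be broken are the ones that join the pair of atoms N1 and N4 to the rest of the ring.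

What is new in `C[N-:8][N+:5]#[C:7]c1ccc(-c2ccc(C(F)(F)F)cc2)o1` is an open chain of three atoms, N8, N5 and C7. C7-N5 is drawn as a triple bond, N5 bears a formal positive charge, and N8 bears a formal negative charge, with the methyl group as its one substituent besides N5. C7 still carries the furan ring. N1 and N4 end up in `[N:1]#[N:4]`, with N1-N4 drawn as a triple bond.

Both barriers count from the reactant at its lowest located minimum, at B3LYP-D3(BJ)/def2-SVP in the gas phase, with geometries and harmonic frequencies of that level; in this class one molecule passes through the saddle point. Zero-point energy is what a molecule's vibrations keep at absolute zero; a barrier takes in its change from starting point to saddle point. This reaction's barrier: 43.8 kcal/mol in electronic energy, 40.0 kcal/mol with zero-point energy; the correction is -3.8 kcal/mol. 197 reactions counted for the class: a median correction of -3.7 kcal/mol, four in five between -3.9 kcal/mol and -3.6 kcal/mol. A margin of 0.2 kcal/mol around the electronic barrier less 3.7 kcal/mol took in at least four in five of these reactions: keep it for a further reaction. What the median correction gives here, 40.1 kcal/mol, misses the computed 40.0 kcal/mol by 0.1 kcal/mol: inside the margin.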